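`N#C/[CH:9]=[CH:2]/[CH:1]=[CH2:3].CC(C)[CH:8]=[O:6]`

Let us put one position on the board and keep our eyes on it: the group on C9. Five groups are tried there. The cyano member starts from `C=C/C=C/C#N`, the fluoro member from `C=C/C=C/F`, the chloro member from `C=C/C=C/Cl`, the hydrogen member from `C=CC=C` and the bromo member from `C=C/C=C/Br`. Each of them meets the same aldehyde, `CC(C)C=O`. We write the cyano case out in full, with its labels, and use those labels for all five: `N#C/[CH:9]=[CH:2]/[CH:1]=[CH2:3].CC(C)[CH:8]=[O:6]>>CC(C)[C@@H:8]1[C@@H:9](C#N)[CH:2]=[CH:1][CH2:3][O:6]1`.

What do the five share? C9 is one end of the diene and C3 is the other end. C8 is the carbonyl carbon of the aldehyde and O6 is its oxygen. Two bonds form, C9-C8 and C3-O6. C2-C1 rises to a double bond. C9-C2 and C1-C3 each drop to a single bond, and C8-O6 drops to a single bond as well. The reacting atoms C9, C2, C1, C3, O6 and C8 make a ring of six atoms at the transition state. In the drawn product, `CC(C)[C@H:8]1[O:6][CH2:3][CH:1]=[CH:2][C@@H:9]1C#N`, O6 is joined to C3 and to C8, C8 is joined to C9, and the new double bond lies between C2 and C1.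

Now, where does the variation sit? It sits directly on a reacting atom. The group is bonded to the very carbon that takes the new bond to C8, and it stays on that carbon in the ring. C3 carries two hydrogens in every member, and C8 carries the same isopropyl group in every member. As drawn, the five fall into three groups. The fluoro, chloro and bromo members put a halogen atom on C9. The cyano member puts a carbon on C9, and that carbon has a triple bond to nitrogen. The hydrogen member leaves C9 a methylene end, just like C3, and its product has one stereocentre, at C8, where the other four products have two, at C8 and C9. Let us keep these three groups in mind as we go.

Our questions are plain. How high is the barrier for each member? And which other quantity changes from member to member along with it? For all energies we agree on one convention: the level is ωB97M-V/def2-TZVP//B3LYP-D3(BJ)/def2-SVP in the gas phase and the energies are given in electronic energy, unless something else is named; a barrier is counted from the separated molecules. The members are compared by their exo transition states, and the endo ones are left out. We put the five barriers on the board, in rising order of the barrier in electronic energy above the separated molecules at ωB97M-V/def2-TZVP//B3LYP-D3(BJ)/def2-SVP in the gas phase: the cyano member, 26.4 kcal/mol; the bromo member, 27.5 kcal/mol, and the chloro member, 27.8 kcal/mol, and the hydrogen member, 27.9 kcal/mol, and the fluoro member, 28.4 kcal/mol, about the same. The spread comes out as a range of 2.0 kcal/mol between the lowest and the highest value of the barrier in electronic energy above the separated molecules at ωB97M-V/def2-TZVP//B3LYP-D3(BJ)/def2-SVP in the gas phase in the series.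

We take the other quantities one at a time, and the reaction energy comes up next, for the whole change from the two molecules to the ring. For the cyano group the calculation finds a reaction energy for the cyano member of -24.5 kcal/mol in electronic energy between the separate, relaxed molecules of the two sides at ωB97M-V/def2-TZVP//B3LYP-D3(BJ)/def2-SVP in the gas phase. The fluoro case comes to a reaction energy for the fluoro member of -27.3 kcal/mol in electronic energy between the separate, relaxed molecules of the two sides at ωB97M-V/def2-TZVP//B3LYP-D3(BJ)/def2-SVP in the gas phase. The chloro case stands at a reaction energy for the chloro member of -27.6 kcal/mol in electronic energy between the separate, relaxed molecules of the two sides at ωB97M-V/def2-TZVP//B3LYP-D3(BJ)/def2-SVP in the gas phase. Then we write down a reaction energy for the hydrogen member of -26.7 kcal/mol in electronic energy between the separate, relaxed molecules of the two sides at ωB97M-V/def2-TZVP//B3LYP-D3(BJ)/def2-SVP in the gas phase. The board is complete with a reaction energy for the bromo member of -28.4 kcal/mol in electronic energy between the separate, relaxed molecules of the two sides at ωB97M-V/def2-TZVP//B3LYP-D3(BJ)/def2-SVP in the gas phase.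

Now a question of geometry: how long is the forming bond from C9 to C8 at the saddle point? In rising order of the length of C9-C8 at the transition state: the fluoro member, 2.06 Å, and the hydrogen member, 2.06 Å, about the same; the chloro member, 2.10 Å, and the bromo member, 2.11 Å, about the same; the cyano member, 2.19 Å.

We turn to bond changes and charges, and we fix the terms: by bond order is meant the Wiberg bond order in the IAO basis, by charge the IAO charge, at B3LYP-D3(BJ)/def2-SVP. Where does the saddle point lie on the way from the two molecules to the ring? The transition state is central in all five members. How much of the bond change has happened there, member by member? The two forming bonds have made 43% of their change in bond order on average at the transition state of the cyano member, the two forming bonds have made 41% of their change in bond order on average at the transition state of the fluoro member, and the two forming bonds have made 42% of their change in bond order on average at the transition state of the chloro member. The two forming bonds have made 41% of their change in bond order on average at the transition state of the hydrogen member, and the two forming bonds have made 42% of their change in bond order on average at the transition state of the bromo member.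

How evenly do the two new bonds share that change? The optimised structures give a synchronicity of 0.91 at the transition state of the cyano member, a synchronicity of 0.91 at the transition state of the fluoro member and a synchronicity of 0.95 at the transition state of the chloro member. Alongside these stand a synchronicity of 0.88 at the transition state of the hydrogen member and a synchronicity of 0.95 at the transition state of the bromo member.

That leaves the charges, atom by atom, and we begin at the carbon that bears the group. In rising order of the charge on C9 at the transition state: the hydrogen member, -0.29 e; the cyano member, -0.24 e, and the bromo member, -0.22 e, about the same; the chloro member, -0.16 e; the fluoro member, 0.14 e. C8 is the other atom of that new bond. In rising order of the charge on C8 at the transition state: the fluoro member, 0.15 e, and the bromo member, 0.16 e, and the chloro member, 0.16 e, and the hydrogen member, 0.16 e, about the same; the cyano member, 0.20 e. The oxygen, O6, is the atom that ends up joined to C3. In rising order of the charge on O6 at the transition state: the hydrogen member, -0.45 e, and the fluoro member, -0.44 e, and the bromo member, -0.43 e, and the chloro member, -0.43 e, about the same; the cyano member, -0.39 e.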